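Start with the two rings as drawn. The amino member is `C[c:9]1[c:4](N)[o:1][nH][c:8]1=O`, the methyl member is `C[c:4]1[o:1][nH][c:8](=O)[c:9]1C`. Both are five-membered rings in which O1 is joined to C4 and to the ring nitrogen, the carbonyl carbon C8 sits between that nitrogen and C9, and C9 carries a methyl group. The one change is the group on C4, an amino group in one ring and a methyl group in the other. It sits directly on a reacting atom.

The step for the amino member is `C[c:9]1[c:4](N)[o:1][nH][c:8]1=O>>C[C:9]#[C:4]N.O=[C:8]1N[O:1]1`. The ring falls apart into an alkyne and a three-membered ring. C4-O1 breaks, C8-C9 breaks, and C8-O1 forms. The reacting atoms make a ring of four atoms at the transition state.

The forecaster reasoned that C4 would take on cationic character as O1 leaves. It reasoned that an amino lone pair should steady such a carbon better than a methyl group could. The forecaster thought that the amino ring itself would be stabilised by conjugation through to the carbonyl group, and it expected this to trim the advantage without cancelling it. One would therefore expect the amino ring to fragment more easily, by a moderate margin.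

For the energies, the level is ωB97M-V/def2-TZVP//B3LYP-D3(BJ)/def2-SVP in the gas phase and the energies are given in electronic energy, unless something else is named; a barrier is counted from the minimum at the reactant end of the path. On the two barriers: the blind forecast that the amino member would have the lower barrier holds: the barrier in electronic energy above the minimum at the reactant end of the path at ωB97M-V/def2-TZVP//B3LYP-D3(BJ)/def2-SVP in the gas phase for the amino member, 95.5 kcal/mol, is lower than that for the methyl member, 107.6 kcal/mol. The calculation gives the difference directly: the barrier in electronic energy above the minimum at the reactant end of the path at ωB97M-V/def2-TZVP//B3LYP-D3(BJ)/def2-SVP in the gas phase of the amino member lies 12.1 kcal/mol below that of the methyl member. On the size of that gap: the blind forecast of 4.0 kcal/mol for the gap by which the amino member would lie below the other, both barriers taken in electronic energy above the minimum at the reactant end of the path at ωB97M-V/def2-TZVP//B3LYP-D3(BJ)/def2-SVP in the gas phase, came out 8.1 kcal/mol too small.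

Where the step ends is the next thing to ask, and the calculation says that the reaction energy in electronic energy between the minima at the two ends of the path at ωB97M-V/def2-TZVP//B3LYP-D3(BJ)/def2-SVP in the gas phase for the amino member, 77.3 kcal/mol, is higher than that for the methyl member, 69.6 kcal/mol.

Now the transition states. For what comes next, bond orders are Wiberg bond orders in the IAO basis and charges are IAO charges, at B3LYP-D3(BJ)/def2-SVP. The changed group stands on C4. The bond to ask about at once is C4-O1, and the calculation finds that C4-O1 is further along than C8-O1 at the transition state of the amino member, and at the transition state of the amino member, C8-C9 is less advanced than C4-O1. In the other ring C4-O1 is further along than C8-O1 at the transition state of the methyl member, and C4-O1 is further along than C8-C9 at the transition state of the methyl member. As for position along the path, the transition state of the amino member is central, while the transition state of the methyl member is late.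

For the new bond the calculation finds that C8-O1 at the transition state of the methyl member, 1.52 Å, and that bond at the transition state of the amino member, 1.54 Å, are about the same. For the carbon-carbon bond that is given up, C8-C9 at the transition state of the methyl member, 1.69 Å, is longer than that bond at the transition state of the amino member, 1.59 Å. On the departing oxygen, the charge on O1 at the transition state of the methyl member, -0.42 e, is more positive than that at the transition state of the amino member, -0.45 e.

And the C4-O1 distance at the transition state?

In this pair the lower barrier in electronic energy above the minimum at the reactant end of the path at ωB97M-V/def2-TZVP//B3LYP-D3(BJ)/def2-SVP in the gas phase goes with the longer C4-O1 distance at the transition state.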